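`C[C@H]1[C@H](S(C)(=O)=O)[C@@H:4]2[CH:8]=[CH:1][C@H:9]1[N:5]=[N:3]2>>C[C@H]1[C@H](S(C)(=O)=O)[CH:4]=[CH:8][CH:1]=[CH:9]1.[N:5]#[N:3]`

`C[C@@H]1[C@@H](C=O)[C@H:4]2[CH:8]=[CH:1][C@@H:9]1[N:5]=[N:3]2>>C[C@@H]1[C@@H](C=O)[CH:4]=[CH:8][CH:1]=[CH:9]1.[N:5]#[N:3]`

Taken from left to right as drawn, each of the two reactions is a retro-Diels-Alder loss of dinitrogen from the bridged adduct of an azine and an alkene or allene.

In both the methylsulfonyl member and the formyl member, the left-hand side is one bicyclic molecule whose bridgehead carbons, C4 and C9, are linked by three bridges of two atoms each: N3 and N5, joined by a double bond; C8 and C1, joined by a double bond; and a pair of saturated ring carbons. The right-hand side of each reaction holds two separate molecules, a cyclohexadiene and dinitrogen. The bonds C9-N5 and N3-C4 are gone on that side. N5-N3 rises to a triple bond, C4-C8 and C9-C1 each rise to a double bond, and C8-C1 drops to a single bond.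

The one group that is changed stands on the saturated ring carbon bonded to C4: a methylsulfonyl group, attached through sulfur, in the methylsulfonyl member, and a formyl group, attached through its carbonyl carbon, in the formyl member. On the left-hand side this group sits next to C4, the bridgehead that carries N3-C4. On the right-hand side it sits next to C4 as well, at the end of the new C4-C8 double bond.

What is compared throughout is the electronic reaction energy in the gas phase; which member has the lower, that is the more negative, reaction energy is said only for differences above 1.0 kcal/mol; a reaction energy is, for both members, the difference between the separate, relaxed molecules of the two sides, left-hand side subtracted from right-hand side; the same structures, those optimised at B3LYP-D3(BJ)/def2-SVP, are used at both levels. The methylsulfonyl member has a reaction energy of -42.9 kcal/mol at B3LYP/def2-SVP, the formyl member one of -39.6 kcal/mol: the methylsulfonyl member is lower in reaction energy by 3.3 kcal/mol. Taken at B3LYP-D3(BJ)/def2-SVP, the reaction energy is -37.8 kcal/mol in the methylsulfonyl member's case and -34.5 kcal/mol in the formyl member's; the two differ by 3.3 kcal/mol, with the methylsulfonyl member the lower. The difference, the formyl member's reaction energy less the methylsulfonyl member's, is what a formal exchange would cost or give: the formyl member's reaction forwards together with the methylsulfonyl member's backwards. Between B3LYP/def2-SVP and B3LYP-D3(BJ)/def2-SVP the shifts in reaction energy are +5.1 kcal/mol for the methylsulfonyl member, +5.1 kcal/mol for the formyl member; the difference is +3.3 kcal/mol both times: unchanged to the tenth. For this class the count runs over 416 pairs, which draw on 385 reactions: one reaction energy shifts by 5.3 kcal/mol and a pair's difference by 0.3 kcal/mol (median sizes); in eight pairs out of ten the difference changes by 0.6 kcal/mol at most; a lower member is named at B3LYP/def2-SVP in 199 pairs; at B3LYP-D3(BJ)/def2-SVP that member stays lower in 170, gives way in none, and the call is too close in 29; this pair is one of the pairs counted for the class. On a further pair from this class, take the difference as it stands at B3LYP/def2-SVP and use that value at B3LYP-D3(BJ)/def2-SVP: eight pairs out of ten stay within 0.6 kcal/mol; the lower member stays the lower in 170 of 199 pairs that can be ranked; for a single reaction energy the median shift is 5.3 kcal/mol: at least twice a difference's 0.3 kcal/mol; the 0.6 kcal/mol reflects how the differences scatter, not how accurate either level is. The rule holds exactly here: the difference is the same to the tenth at both settings; the methylsulfonyl member stays the lower member, at B3LYP/def2-SVP and at B3LYP-D3(BJ)/def2-SVP.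

How often such an estimate holds was counted on some computed cases of the class; for further cases it may hold less often.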